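`C[C:5]1=[CH:9][CH:2]=[CH:1]C1.C[C:4]#[C:6]C#N`

Start with the ring in which the bonds change: at the saddle point of this step, the reacting atoms C5, C9, C2, C1, C6 and C4 form a ring of six atoms. Where do those atoms come from? The reaction as drawn is `C[C:5]1=[CH:9][CH:2]=[CH:1]C1.C[C:4]#[C:6]C#N>>C[C@@:5]12C[C@@H:1]([CH:2]=[CH:9]1)[C:6](C#N)=[C:4]2C`. As drawn, from left to right, this step is a Diels-Alder reaction with an alkyne as the dienophile.

In `C[C:5]1=[CH:9][CH:2]=[CH:1]C1`, a five-membered ring as drawn, C5 carries a methyl group, and the double bonds are C5-C9 and C2-C1. In `C[C:4]#[C:6]C#N`, C4 carries a methyl group and C6 the cyano group, with a triple bond between them. You can read the changes straight off the two sides. C5-C4 forms and C1-C6 forms, which makes two new bonds. C9-C2 rises to a double bond, while C5-C9 and C2-C1 each drop to a single bond. C4-C6, triple on the left, is drawn double on the right.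

Where was the saddle point found? It and the minima on both sides were optimised at B3LYP-D3(BJ)/def2-SVP, and every other level is a single point on those geometries. What follows is electronic energy at B3LYP-D3(BJ)/def2-SVP in the gas phase, with each barrier counted from the separated molecules, wherever nothing else is named. So what is open? How high is the barrier, and how far does its number differ from level to level?

Take the shifts one at a time, beginning with the single point in the same basis set. With B3LYP-D3(BJ)/def2-SVP as the reference, B3LYP/def2-SVP//B3LYP-D3(BJ)/def2-SVP gives a barrier, counted from the separated molecules, that is 9.9 kcal/mol higher, in electronic energy in the gas phase. Now you change to a different functional, which comes in two basis sets. With B3LYP-D3(BJ)/def2-SVP as the reference, M06-2X/6-311+G(d,p)//B3LYP-D3(BJ)/def2-SVP gives a barrier, counted from the separated molecules, that is 3.0 kcal/mol higher, in electronic energy in the gas phase. With B3LYP-D3(BJ)/def2-SVP as the reference, M06-2X/6-31G(d)//B3LYP-D3(BJ)/def2-SVP gives a barrier, counted from the separated molecules, that is 2.2 kcal/mol higher, in electronic energy in the gas phase. One more functional remains, again in two basis sets. With B3LYP-D3(BJ)/def2-SVP as the reference, ωB97X-D/6-311+G(d,p)//B3LYP-D3(BJ)/def2-SVP gives a barrier, counted from the separated molecules, that is 5.1 kcal/mol higher, in electronic energy in the gas phase. With B3LYP-D3(BJ)/def2-SVP as the reference, ωB97X-D/def2-TZVP//B3LYP-D3(BJ)/def2-SVP gives a barrier, counted from the separated molecules, that is 6.7 kcal/mol higher, in electronic energy in the gas phase.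

Now for the barriers themselves, in the same order of levels. One set of structures, the saddle point and the minima on both sides as optimised at B3LYP-D3(BJ)/def2-SVP, gives a barrier in electronic energy above the separated molecules in the gas phase of 14.0 kcal/mol at B3LYP-D3(BJ)/def2-SVP, 23.9 kcal/mol at B3LYP/def2-SVP, 17.0 kcal/mol at M06-2X/6-311+G(d,p), 16.2 kcal/mol at M06-2X/6-31G(d), 19.1 kcal/mol at ωB97X-D/6-311+G(d,p) and 20.7 kcal/mol at ωB97X-D/def2-TZVP.

What about the energy of the whole step, from one side of the arrow to the other? The calculation assigns the step a reaction energy of -34.7 kcal/mol in electronic energy between the separate, relaxed molecules of the two sides at B3LYP-D3(BJ)/def2-SVP in the gas phase. Next stands a reaction energy of -25.2 kcal/mol in electronic energy between the separate, relaxed molecules of the two sides at B3LYP/def2-SVP//B3LYP-D3(BJ)/def2-SVP in the gas phase. Then you read a reaction energy of -35.4 kcal/mol in electronic energy between the separate, relaxed molecules of the two sides at M06-2X/6-311+G(d,p)//B3LYP-D3(BJ)/def2-SVP in the gas phase. After that comes a reaction energy of -38.7 kcal/mol in electronic energy between the separate, relaxed molecules of the two sides at M06-2X/6-31G(d)//B3LYP-D3(BJ)/def2-SVP in the gas phase. The next value is a reaction energy of -37.7 kcal/mol in electronic energy between the separate, relaxed molecules of the two sides at ωB97X-D/6-311+G(d,p)//B3LYP-D3(BJ)/def2-SVP in the gas phase. And you close with a reaction energy of -35.8 kcal/mol in electronic energy between the separate, relaxed molecules of the two sides at ωB97X-D/def2-TZVP//B3LYP-D3(BJ)/def2-SVP in the gas phase.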